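Question: in the step `C[CH:3]=[CH2:5].N[CH2:7][CH2:1]O>>C[CH2:3][CH3:5].N/[CH:7]=[CH:1]/O`, which bonds change between the named atoms, and where does its barrier stand among the steps of its class?

Propene, `[CH2:5]=[CH:3]C`, carries a methyl group on C3, and C5 is a bare methylene end. In ethanolamine, `N[CH2:7][CH2:1]O`, the amino group sits on C7 and the hydroxyl group on C1; each of these two carbons bears two hydrogens, of which H7 on C7 and H1 on C1 are the ones that move. A class means here the same pattern of bonds that form, break or change their order, between the same elements; its members are steps of two public data sets, computed anew.

As drawn, C3 and C5 are joined by the double bond of propene, and C7 and C1 by a single bond. The two molecules exchange hydrogen alone: H7 passes from C7 to C3, and H1 passes from C1 to C5. Two bonds break, C7-H7 and C1-H1, and two bonds form, C3-H7 and C5-H1. In the same step C3-C5 drops to a single bond and C1-C7 rises to a double bond. The bonds to nitrogen and oxygen stand on neither list of changes, and no carbon of one molecule becomes bonded to a carbon of the other. At the saddle point the reacting atoms form a ring of six atoms: C3, H7, C7, C1, H1 and C5, in that order around the ring.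

The products are propane, `C[CH2:3][CH3:5]`, where C3 is now a methylene carbon and C5 a methyl end, and the amino enol `N/[CH:7]=[CH:1]/O`, where C7 bears the amino group and one hydrogen, C1 bears the hydroxyl group and one hydrogen, and these two groups are drawn trans across the new double bond.

On geometries from B3LYP-D3(BJ)/def2-SVP throughout: electronic energies in the gas phase, with barriers from the separated molecules. Between M06-2X/def2-TZVP and ωB97M-V/def2-TZVP this step's barrier moves by +0.6 kcal/mol: from 54.5 kcal/mol to 55.1 kcal/mol. For that change the class's median is +0.4 kcal/mol over 71 steps computed alike; eight of ten lie between -0.2 kcal/mol and +1.1 kcal/mol; this step lies inside that span. Between M06-2X/def2-TZVP and ωB97M-V/def2-TZVP the class's median move is small, +0.4 kcal/mol: on a next step of this class computed alike it is the allowance that counts: 0.7 kcal/mol around the barrier at M06-2X/def2-TZVP with the median added, as in eight of ten or more of these steps. For this step the sum is 54.9 kcal/mol and the barrier at ωB97M-V/def2-TZVP 55.1 kcal/mol: 0.2 kcal/mol apart, within the allowance; without the median added the miss is 0.6 kcal/mol; this step is one of the 71 steps counted.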